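I start with what the forecaster had in front of it. It had the two drawn molecules, the product, and the list of bonds that change. It had the level and the medium. It had no energy, no length, no bond order from the calculation.

Let me put the same drawing in front of me. The reaction is `C/[CH:6]=[CH:5]/[CH:3]=[CH2:2].C[C:7]([N+](=O)[O-])=[CH2:4]>>C[C@H:6]1[CH:5]=[CH:3][CH2:2][C@@:7](C)([N+](=O)[O-])[CH2:4]1`. To fix the names, partner A is `[CH2:2]=[CH:3]/[CH:5]=[CH:6]/C`, which bears C2, C3, C5 and C6, and partner B is `[CH2:4]=[C:7](C)[N+](=O)[O-]`, which bears C4 and C7. Partner A is a chain of four reacting carbons with a methyl group on C6 and a bare methylene end at C2. Partner B has a bare methylene end at C4, while C7 carries a methyl group and the nitro group. Two bonds form, C2-C7 and C6-C4. In the same step C3-C5 rises to a double bond. C2-C3 drops to a single bond, and C5-C6 drops to a single bond. C7-C4 drops to a single bond as well. The product is a six-membered ring with one double bond in it.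

Now the forecaster's reasoning. The forecaster reasoned that the nitro group should make partner B a willing acceptor of electrons from partner A. It expected the two new bonds to close in one act but unevenly. The forecaster thought that C7 should be the reluctant end, since it bears both the methyl group and the nitro group. C2-C7 was therefore expected to be the long contact at the saddle point. The forecaster argued that the methyl-bearing C6 should be the reactive terminus of partner A (probably a mistake, since in such a diene the bare end, here C2, is usually the more nucleophilic one), and that C4 should be the carbon of partner B that is readiest to accept it. C6-C4 was thus expected to be the tighter contact. For the barrier, the forecaster assumed that functionals of this family would give a middling value for such a pair. On the look of the saddle point, the forecaster judged that it would be early.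

I turn to the computed structure. The reacting atoms form a ring of six atoms at the saddle point, and the approach is endo. I take the contact at the substituted carbon of partner B. The optimised saddle point has C2-C7 at 2.41 Å at the transition state. The forecast of 2.55 Å for C2-C7 was 0.14 Å too long, which counts as a hit. I commit to that and move on to the other contact. Here the geometry shows C6-C4 at 2.13 Å. On this distance, the forecast of 2.15 Å for C6-C4 was 0.02 Å too long, which counts as a hit. Set side by side, C2-C7 at the transition state, 2.41 Å, is longer than C6-C4, 2.13 Å.

Lengths are one measure. I also want to know what the electrons say. A word on definitions: bond orders are Wiberg bond orders in the IAO basis and charges are IAO charges, at B3LYP-D3(BJ)/def2-SVP. With that fixed, the bond order of C2-C7 at the transition state, 0.25, is smaller than that of C6-C4, 0.41. What about the skeleton of partner A? I find C2-C3 with a bond order of 1.57 at the transition state, C5-C6 with a bond order of 1.44 and C3-C5 with a bond order of 1.35. The old double bond of partner B appears as C7-C4 with a bond order of 1.45. Does charge move between the partners? Yes: partner A has given up 0.15 e of charge at the transition state. The orbitals go with that direction, because the gap from the HOMO of partner A to the LUMO of partner B at B3LYP-D3(BJ)/def2-SVP, 3.7 eV, is smaller than the gap from the HOMO of partner B to the LUMO of partner A at B3LYP-D3(BJ)/def2-SVP, 7.3 eV.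

How far along is the whole thing? On average the two forming bonds stand at 33% of their change in bond order at the transition state. As to the position of the saddle point on the path, the blind forecast that the transition state would be early holds: this is an early transition state.

Only the energy is left. I need a convention for it: the level is PBE0-D3(BJ)/def2-TZVP//B3LYP-D3(BJ)/def2-SVP in the gas phase and the energies are given in enthalpy, unless something else is named; a barrier is counted from the separated molecules. What does it cost to bend each partner into shape, and what comes back? In the decomposition, the 18.8 kcal/mol of electronic energy to distort partner A, the 11.7 kcal/mol of electronic energy to distort partner B and the electronic interaction energy of -19.9 kcal/mol between them add up to the barrier of 10.6 kcal/mol in electronic energy above the separated molecules at B3LYP-D3(BJ)/def2-SVP in the gas phase. Where does the path end? The products lie at a reaction energy of -45.0 kcal/mol in enthalpy between the separate, relaxed molecules of the two sides at PBE0-D3(BJ)/def2-TZVP//B3LYP-D3(BJ)/def2-SVP in the gas phase. How does the climb depend on the functional? On the geometries optimised at B3LYP-D3(BJ)/def2-SVP, the saddle point's and those of the minima on both sides, the barrier in enthalpy above the separated molecules in the gas phase comes to 11.7 kcal/mol at B3LYP-D3(BJ)/def2-SVP, 22.4 kcal/mol at B3LYP/6-31G(d), 11.4 kcal/mol at B3LYP-D3(BJ)/6-31G(d), 19.7 kcal/mol at ωB97X-D/def2-TZVP and 13.3 kcal/mol at PBE0-D3(BJ)/def2-TZVP. The final entry of that series is the one the forecaster aimed at, and the blind forecast of 16.5 kcal/mol for the barrier in enthalpy above the separated molecules at PBE0-D3(BJ)/def2-TZVP//B3LYP-D3(BJ)/def2-SVP in the gas phase was 3.2 kcal/mol too high.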